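Study notes, one saddle point looked at with three levels. The step: `Fc1ccc([N:5]=[N+:9]=[N-:4])cc1.[CH:6]#[CH:1]>>Fc1ccc(-[n:5]2[n:9][n:4][cH:1][cH:6]2)cc1`. Start with what sits where. N5 is the azide nitrogen bonded to the aryl ring, and that ring carries fluorine para to the azide. N9 is the middle nitrogen, with the formal plus charge. N4 is the terminal nitrogen, with the formal minus charge and nothing else attached. On the other partner, C6 and C1 are the two alkyne carbons, each bearing one hydrogen and no other group. Two bonds must form: N5-C6 and N4-C1. C6-C1 is drawn triple on the left and stands inside the ring on the right. The product holds a five-membered ring of three nitrogens and two carbons, with the aryl ring on one of the nitrogens.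

As drawn, from left to right, this step is a 1,3-dipolar cycloaddition of an azide to an alkyne.

The saddle point and the minima on both sides were optimised at B3LYP-D3(BJ)/def2-SVP. Those structures then stay untouched: M06-2X/6-31G(d) and ωB97M-V/def2-TZVP are single points on them. So, the open questions. How high is the barrier at the geometry's own level, and how much energy does the whole step release? What does each of the other two levels give for those same structures, and how big is each shift against the geometry's own level?

Unless something else is named, an energy here is an electronic energy at B3LYP-D3(BJ)/def2-SVP in the gas phase and a barrier is counted from the separated molecules. For the step as drawn, the calculation gives a barrier of 13.7 kcal/mol in electronic energy above the separated molecules at B3LYP-D3(BJ)/def2-SVP in the gas phase. The whole step comes to a -72.8 kcal/mol reaction energy in electronic energy between the separate, relaxed molecules of the two sides at B3LYP-D3(BJ)/def2-SVP in the gas phase.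

Now the single points, beginning with M06-2X/6-31G(d). This pass returns a barrier of 17.4 kcal/mol in electronic energy above the separated molecules at M06-2X/6-31G(d)//B3LYP-D3(BJ)/def2-SVP in the gas phase. Going from B3LYP-D3(BJ)/def2-SVP to M06-2X/6-31G(d)//B3LYP-D3(BJ)/def2-SVP, in electronic energy in the gas phase, raises the barrier, counted from the separated molecules, by 3.7 kcal/mol. For the whole step, the same single points give a -78.8 kcal/mol reaction energy in electronic energy between the separate, relaxed molecules of the two sides at M06-2X/6-31G(d)//B3LYP-D3(BJ)/def2-SVP in the gas phase.

Then ωB97M-V/def2-TZVP, on the same structures again. Here the calculation has a barrier of 19.4 kcal/mol in electronic energy above the separated molecules at ωB97M-V/def2-TZVP//B3LYP-D3(BJ)/def2-SVP in the gas phase. Going from B3LYP-D3(BJ)/def2-SVP to ωB97M-V/def2-TZVP//B3LYP-D3(BJ)/def2-SVP, in electronic energy in the gas phase, raises the barrier, counted from the separated molecules, by 5.7 kcal/mol. For the whole step, there remains a -73.0 kcal/mol reaction energy in electronic energy between the separate, relaxed molecules of the two sides at ωB97M-V/def2-TZVP//B3LYP-D3(BJ)/def2-SVP in the gas phase.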